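In `CC[C@@:9]1(c2ccc([N+](=O)[O-])cc2)[CH2:4][C:8](=O)[O:6]1>>CC[C:9](c1ccc([N+](=O)[O-])cc1)=[CH2:4].O=[C:8]=[O:6]` I have to break two bonds, C4-C8 and C9-O6. C4-C9 rises to a double bond. O6-C8 rises to a double bond as well. I look at the reactant next. It holds a four-membered ring of C9, C4, C8 and O6. C8 also carries a carbonyl oxygen. C9 carries an ethyl group and a para-nitrophenyl ring. C4 is the ring methylene. Cutting both ring bonds leaves two molecules. C8 goes off with O6 and its carbonyl oxygen as carbon dioxide, `O=C=O`. C9 and C4 stay in the alkene `C=C(CC)c1ccc([N+](=O)[O-])cc1`.

The step drawn here, read from left to right, is a loss of carbon dioxide from a beta-lactone ([2+2] cycloreversion to an alkene).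

Two things are open for me. How high is the saddle point between these two sides? And how far does that height differ from one level to the next?

I fix the structures now. The saddle point and the minima on both sides were optimised at B3LYP-D3(BJ)/def2-SVP, and every other level here is a single point on those geometries. One convention comes before any number: energies are given in electronic energy at B3LYP-D3(BJ)/def2-SVP in the gas phase, unless something else is named, and a barrier is counted from the reactant at its lowest located minimum.

I start at the geometry's own level. The reactant faces a barrier in electronic energy above the reactant at its lowest located minimum at B3LYP-D3(BJ)/def2-SVP in the gas phase that comes to 34.3 kcal/mol. The first single point gives a barrier in electronic energy above the reactant at its lowest located minimum at PBE0-D3(BJ)/def2-TZVP//B3LYP-D3(BJ)/def2-SVP in the gas phase that comes to 36.7 kcal/mol. The second single point gives a barrier in electronic energy above the reactant at its lowest located minimum at ωB97M-V/def2-TZVP//B3LYP-D3(BJ)/def2-SVP in the gas phase that comes to 41.0 kcal/mol.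

Now the other end of the step. What separates the two sides? I begin again with the geometry's own level, which has a reaction energy in electronic energy between the separate, relaxed molecules of the two sides at B3LYP-D3(BJ)/def2-SVP in the gas phase that comes to -8.2 kcal/mol. The first single point brings a reaction energy in electronic energy between the separate, relaxed molecules of the two sides at PBE0-D3(BJ)/def2-TZVP//B3LYP-D3(BJ)/def2-SVP in the gas phase that comes to -5.8 kcal/mol. The second brings a reaction energy in electronic energy between the separate, relaxed molecules of the two sides at ωB97M-V/def2-TZVP//B3LYP-D3(BJ)/def2-SVP in the gas phase that comes to -6.9 kcal/mol.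

Back to the saddle point for my second question. How far from the geometry's own level does each single point sit? I keep the same order. Set against B3LYP-D3(BJ)/def2-SVP, PBE0-D3(BJ)/def2-TZVP//B3LYP-D3(BJ)/def2-SVP raises the barrier, counted from the reactant at its lowest located minimum, by 2.4 kcal/mol, both in electronic energy in the gas phase. I move on to the second single point. Set against B3LYP-D3(BJ)/def2-SVP, ωB97M-V/def2-TZVP//B3LYP-D3(BJ)/def2-SVP raises the barrier, counted from the reactant at its lowest located minimum, by 6.7 kcal/mol, both in electronic energy in the gas phase.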